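A: How high is the barrier in this amide?

B: Take the drawing first. `c1(N2C[CH2:2][N:4]([CH2:3]C2)[C:6]([C:7]([F:1])(F)C(C(F)(C(C(C(F)(F)C(F)(F)F)(F)F)(F)F)F)(F)F)=[O:5])ncccc1` The moving part is the bond C6-N4.

A: Read the rest of it for me.

B: On one side, the carbonyl carbon C6 carries O5 and joins C7, which bears F1, a second fluorine and a long perfluorinated chain. On the other side, N4 sits in a six-membered ring with a second nitrogen opposite it, and that far nitrogen carries a pyridine ring through the carbon next to the pyridine nitrogen. C2 and C3 are the two ring methylene carbons bonded to N4.

A: Name the step, then.

B: The step is a turn about the carbon-nitrogen bond in a tertiary amide.

A: What happens to C2 and C3 along the way?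

B: C2 and C3 trade places: C2 is on the side of O5 in the form it leaves, C3 in the form it reaches. C2 and C3 are alike in the drawing, so any gap between the ends comes from the shape of the rest.

A: Which method supplied the numbers?

B: OrbMol v2 (a neural network potential) yielded coordinates and energies.

A: Give me the forecast before any of them.

B: The forecaster saw the kind of step, the drawing and a short note on the start, and no number. It reasoned that the piperazine ring was symmetric through N4 and the far nitrogen, so a turn about C6-N4 swapped identical positions and the ends could differ only through conformational leftovers in the ring or the chain. For the barrier it took an ordinary tertiary amide as its baseline, where the turn broke the overlap of the nitrogen lone pair with the carbonyl. It judged that the withdrawing fluorinated carbon C7 made C6 hungrier for that donation, which pushed the barrier up. Against this it weighed the clash of C7 and its long chain with the neighbouring ring methylene in the start, relieved on twisting, and the ease with which the ring nitrogen could pyramidalise at the saddle. In its view these effects largely cancelled, leaving a net barrier slightly above that of an ordinary amide. At the saddle it pictured C6-N4 stretching toward a single bond, held back somewhat by the electron-poor carbonyl carbon.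

A: And what did the calculation find?

B: The zero is the starting minimum, in gas-phase electronic energy. The path crosses a saddle point 15.2 kcal/mol above the start. The path was followed from one starting conformer. The end lies 1.0 kcal/mol above the start. The end then faces a barrier of 14.2 kcal/mol for the way back.

A: What does the axis do?

B: C6-N4 comes to 1.42 Å in the transition state, against 1.35 Å in the form it leaves and 1.35 Å in the form it reaches. The angle sum at N4 reads about 335° at the saddle, against 360° in the form it leaves and 358° in the form it reaches. C6-O5 moves from 1.21 Å through 1.20 Å at the saddle to 1.21 Å. At the saddle point C6-C7 stands at 1.55 Å; it is 1.55 Å in the form it leaves and 1.56 Å in the form it reaches.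

A: Where do the ring carbons go?

B: At the saddle point the torsion angle O5-C6-N4-C2 comes to 60°; it is about 0° in the form it leaves and about 160° in the form it reaches. The torsion angle O5-C6-N4-C3 is about -175° in the form it leaves, -65° at the transition state and about 0° in the form it reaches. At the transition state C2 and C3 straddle the carbonyl plane and lean toward O5.

A: What of the fluorinated chain?

B: The group joined through C6-C7 turns as well. The torsion angle O5-C6-C7-F1 moves from about 115° in the form it leaves to 114° in the transition state and to about 40° in the form it reaches. Only one of the two ways over the top was followed.

A: What stands behind these energies?

B: OrbMol v2 imitates ωB97M-V/def2-TZVPD.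

A: Now the verdicts.

B: On the barrier the forecaster gave 16.0 kcal/mol, which is 0.8 kcal/mol too high. On the end minus the start the forecaster said 0.0 kcal/mol, which is 1.0 kcal/mol too low. The guess of 1.44 Å for the axis at the transition state proved 0.02 Å too long.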